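Groups at the reacting atoms, as drawn in `C[C:9](=[CH2:4])[C:8](C)=[O:1].C1C[CH:5]=[CH:2]O1>>C[C:9]1=[C:8](C)[O:1][C@H:2]2OCC[C@H:5]2[CH2:4]1`. Chain partner, `C[C:9](=[CH2:4])[C:8](C)=[O:1]`: C4 is a methylene end with two hydrogens. C9 bears a methyl group and is bonded to C8. C8 bears a methyl group of its own and carries O1 as the carbonyl oxygen. The open chain C4, C9, C8, O1 therefore has a carbon-carbon double bond and a carbon-oxygen double bond, joined by the single bond C9-C8. Ring partner, `C1C[CH:5]=[CH:2]O1`: a five-membered ring with one oxygen in it, and its double bond is C5-C2. C2 bears one hydrogen and sits directly on the ring oxygen. C5 bears one hydrogen and is bonded to a ring methylene group. Two ring methylene groups lie between C5 and the ring oxygen.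

The step drawn here, read from left to right, is a hetero-Diels-Alder reaction of a heterodiene with an alkene.

Now the bonds, one at a time. C4-C5 forms, joining the methylene end of the chain to the ring carbon beside the ring methylene group. O1-C2 forms, joining the carbonyl oxygen to the ring carbon beside the ring oxygen. Those are the two new bonds, and none breaks. C9-C8 rises to a double bond. C4-C9 drops to a single bond. C8-O1 drops to a single bond. C5-C2 drops to a single bond.

Note on the methyl groups: both sit on the inner carbons of the chain, C9 and C8, and neither of these carbons takes a new bond. The new bonds go to C4, O1, C5 and C2.

Product, `C[C:9]1=[C:8](C)[O:1][C@H:2]2OCC[C@H:5]2[CH2:4]1`: the atoms O1, C2, C5, C4, C9 and C8 make up a new ring, fused to the old five-membered ring along C5-C2. C2 now bears two oxygens, O1 and the ring oxygen, plus one hydrogen. C5 bears one hydrogen, the old ring methylene group and C4, which is now a ring methylene group itself. The methyl groups stay on C9 and C8, and these two carbons now share the double bond. C2 and C5 are drawn as stereocentres.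

At the transition state the reacting atoms form a ring of six atoms, and its shape is exo.

A bond's progress is the share made of its change in Wiberg bond order from end to end of the path; the energies, electronic, in the gas phase, at B3LYP-D3(BJ)/def2-SVP, count from the complex of the two partners. 22.0 kcal/mol is the barrier, -22.1 kcal/mol the reaction energy. The saddle point in numbers: C4-C5 2.01 Å (bond order 0.49) and O1-C2 2.30 Å (bond order 0.20). At the saddle point the two forming bonds have come 35% of their way on the mean; its class, 165 steps computed alike, has a median of 35%, with eight of ten from 28% to 42%: this step lies inside that span. Cut in two at their median reaction energy, -29.0 kcal/mol, these steps part so: the more downhill half has its saddle points at a median of 30%, the other half at 39%: in this class the bonds have come less far at the saddle points of the more downhill steps; this step is of the less downhill half. Beside two other classes computed alike, from the most downhill on, each with its median reaction energy and the median of how far the bonds have come at its saddle points: a 1,3-dipolar cycloaddition of a nitrile ylide to an alkene, 166 steps: -61.9 kcal/mol, 23%; this step's class, 165 steps: -29.0 kcal/mol, 35%; a 1,3-shift of a silyl group from nitrogen to oxygen, 46 steps: +9.2 kcal/mol, 51%. Over the steps of this step's class the bond in C4-C5's place is the further along at the saddle point in 63 of every 100, the one in O1-C2's place in 0; in 37 the two are level or no call can be made; in this step C4-C5 is the further along. In this step's class the bonds have come within 7 points of the class's median in eight of ten or more of the steps: so much to allow for on a next step of the class; less far the more downhill that next step is. At the more reliable ωB97M-V/def2-TZVP the median reaction energy for the 1,3-dipolar cycloaddition of a nitrile ylide to an alkene would be about -70 kcal/mol in place of -61.9 kcal/mol.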